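`Cc1cc(=O)oc2cc(Oc3c[cH:3][c:1]([NH:4][C:2](C(C)(C)C)=[O:5])cn3)ccc12`

The carbonyl carbon C2 carries a tert-butyl group and the oxygen O5, while N4 carries H4 and, through C1, a pyridine ring. C1 has the ring carbon C3 as one neighbour, and its other neighbour is the ring carbon bonded to the pyridine nitrogen. At the far end of that ring an ether oxygen leads to a methyl-bearing coumarin, a fused pair of rings set well away from the moving bond. The molecule in full is `Cc1cc(=O)oc2cc(Oc3c[cH:3][c:1]([NH:4][C:2](C(C)(C)C)=[O:5])cn3)ccc12`.

What happens here is a rotation about the bond from carbon to nitrogen in an N-aryl amide. Start and end are drawn alike, with every bond kept, and the drawing leaves the course of the motion open. Energies and coordinates were obtained with OrbMol v2 (a neural network potential).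

Which group stands beside O5 at each end of the step? In the starting form C1 stands on the side of O5, and in the final form H4 does. The torsion angle O5-C2-N4-C1 moves from about 0° in the starting form to -65° at the top of the barrier and to about 175° in the final form. The torsion angle O5-C2-N4-H4 moves from about 175° through 62° at the top of the barrier to about 0°. At the top of the barrier both groups on N4 lean toward O5, one on each face of the carbonyl plane.

Does N4 leave the plane of its neighbours along the way? At the top of the barrier the angle sum at N4 comes to about 335°; it is 360° in the starting form and 360° in the final form. C2-N4 is 1.37 Å in the starting form, 1.45 Å at the top of the barrier and 1.38 Å in the final form. In the starting form C2-O5 is 1.22 Å, at the top of the barrier 1.20 Å, in the final form 1.22 Å.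

Does the pyridine ring hold its place while the amide turns? A turn about C1-N4 comes with the motion: the departure from flat about C1-N4 is about 15° in the starting form, about 20° at the top of the barrier and about 85° in the final form.

The potential was trained to match ωB97M-V/def2-TZVPD. What does the step cost, and where does it end? Values are gas-phase electronic energy, counted from the starting minimum, if nothing else is said. This step carries a 15.3 kcal/mol barrier in electronic energy. The barrier comes from a single initial conformer. Thermal terms give a free energy barrier of 15.5 kcal/mol at 298 K (low modes treated after Grimme). The step ends 5.8 kcal/mol above its start in electronic energy, which leaves a return barrier of 9.5 kcal/mol in electronic energy. The free energy of the step at 298 K comes to 5.9 kcal/mol. Only one of the two ways over the top was computed.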